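`C[C:9]1=[C:6](c2c(F)c(F)c(F)c(F)c2F)[CH2:4][O:8][S@@:2](=O)[CH2:5]1>>C[C:9]([C:6](c1c(F)c(F)c(F)c(F)c1F)=[CH2:4])=[CH2:5].O=[S:2]=[O:8]`

`C[C:9]1=[C:6](c2cccc([N+](=O)[O-])c2)[CH2:4][O:8][S@@:2](=O)[CH2:5]1>>C[C:9]([C:6](c1cccc([N+](=O)[O-])c1)=[CH2:4])=[CH2:5].O=[S:2]=[O:8]`

Each of the two reactions drawn here, read from left to right, is a retro-hetero-Diels-Alder loss of sulfur dioxide from a sultine to a diene.

The one change between the two structures is the group on C6: a pentafluorophenyl ring in the pentafluorophenyl member, a 3-nitrophenyl ring in the 3-nitrophenyl member. The rest of the drawing is shared, and I'm writing it once for both. Each reactant is a six-membered sultine ring; going round, the atoms are C9, C6, C4, O8, S2, C5. C9 and C6 share the ring double bond, and C9 carries a methyl group. S2 is bonded to O8 and C5 and also carries an exocyclic oxygen.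

Two bonds break: C5-S2 and C4-O8. No bond forms between atoms that were unbonded. The rest is bond reorganisation: C5-C9 rises to a double bond, C6-C4 rises to a double bond, O8-S2 rises to a double bond, and C9-C6 drops to a single bond.

Now the position of the group. C6 is one of the reacting atoms: it loses no bond, but both of its ring bonds change order, and it stands next to C4, the carbon that parts from O8. The bond from C6 to the aryl ring is drawn single on both sides. In the pentafluorophenyl member, fluorine occupies all five open positions of that ring. In the 3-nitrophenyl member, the nitro group stands meta to the attachment point, further off from the reacting atoms.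

The products are sulfur dioxide, made of S2, O8 and the exocyclic oxygen, and a diene whose chain runs C4, C6, C9, C5, with the methyl group on C9 and the aryl ring on C6.

The zero of both barriers is the reactant at its lowest located minimum; no structure is optimised anew for either level: the geometries are those of B3LYP-D3(BJ)/def2-SVP; two barriers that lie 1.0 kcal/mol or less apart count as too close to call; every barrier below is an electronic energy in the gas phase. The members are compared by their exo transition states, and the endo ones are left out.

At B3LYP/def2-SVP, the pentafluorophenyl member has a barrier of 23.1 kcal/mol and the 3-nitrophenyl member one of 21.6 kcal/mol: the 3-nitrophenyl member has the lower barrier, by 1.5 kcal/mol.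

At B3LYP-D3(BJ)/def2-SVP the barrier is 22.8 kcal/mol for the pentafluorophenyl member and 21.1 kcal/mol for the 3-nitrophenyl member; the gap is 1.7 kcal/mol, and the lower barrier is the 3-nitrophenyl member's.

The change from B3LYP/def2-SVP to B3LYP-D3(BJ)/def2-SVP moves the pentafluorophenyl member's barrier by -0.3 kcal/mol and the 3-nitrophenyl member's by -0.5 kcal/mol: the gap (the 3-nitrophenyl member's barrier less the pentafluorophenyl member's) goes from -1.5 kcal/mol to -1.7 kcal/mol and so moves by 0.2 kcal/mol.

Across 240 counted pairs of 221 reactions in this class, a single barrier moves by a median of 0.4 kcal/mol, the gap of a pair by a median of 0.2 kcal/mol, signs left aside; eight of ten gaps stay within 0.6 kcal/mol; where the gap is called at B3LYP/def2-SVP, in 113 pairs, the order holds at B3LYP-D3(BJ)/def2-SVP in 105, turns in none and is too close to call in 8; the count takes in this pair too.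

Turning to a further pair of the class, the estimate of the gap at B3LYP-D3(BJ)/def2-SVP is the gap at B3LYP/def2-SVP, to within 0.6 kcal/mol in eight cases of ten; a single barrier is another matter: its median move, 0.4 kcal/mol, is at least twice the gap's, 0.2 kcal/mol; none of these numbers says how accurate either level is.

The gap of this pair moves by 0.2 kcal/mol, which lies within the 0.6 kcal/mol that covers eight cases of ten; the order of the two holds, with the 3-nitrophenyl member the lower at B3LYP/def2-SVP as at B3LYP-D3(BJ)/def2-SVP.

How often such an estimate holds was counted on some computed cases of the class; for further cases it may hold less often.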